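Exam question: trace the step below along its path from the reactant end to the product end, and state where its transition state lies and how high its barrier is.

Answer: the step is drawn as `Br[C:3]#[N+:5][O-:9].C[C:1](C)=[S:6]>>C[C:1]1(C)[O:9][N:5]=[C:3](Br)[S:6]1`. The step drawn here, read from left to right, is a 1,3-dipolar cycloaddition of a nitrile oxide to a thiocarbonyl group.

At the reactant end stand two separate molecules, `Br[C:3]#[N+:5][O-:9]` and `C[C:1](C)=[S:6]`. In the nitrile oxide, C3 carries the bromine atom and is joined by a triple bond to N5. N5 bears the formal positive charge and is joined by a single bond to O9, which bears the formal negative charge. In the thiocarbonyl compound, C1 carries two methyl groups and is joined by a double bond to S6. Neither molecule holds a ring, and no bond joins them.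

The drawn product is `C[C:1]1(C)[O:9][N:5]=[C:3](Br)[S:6]1`. It holds a ring of five atoms: C1, O9, N5, C3 and S6 in turn. As drawn, the bromine atom stays on C3 and both methyl groups stay on C1. Reading the two sides against each other, two bonds form: C3-S6 and O9-C1. S6-C1 drops to a single bond. C3-N5 is triple on the left and double on the right. C3 and O9 are the two ends of the chain C3, N5, O9, and C1 and S6 are the pair joined by the double bond, so the chain of three and the pair of two make up the ring.

Two things need numbers: the place of the transition state and the height of the barrier. Barriers are counted from the complex of the two partners; unless something else is named they are given in electronic energy, in the gas phase, at B3LYP-D3(BJ)/def2-SVP. Bond orders are Wiberg bond orders in the IAO basis.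

The atoms to watch along the path are the pairs C3 with S6 and O9 with C1, which hold no bond at the reactant end. 24% into the stretch of the path in which the bonds change, the electronic energy at B3LYP-D3(BJ)/def2-SVP in the gas phase stands at 6.5 kcal/mol above the complex of the two partners; C3-S6 is 2.56 Å long (bond order 0.19), O9-C1 is 2.45 Å long (0.15).

Where does the transition state lie? The transition state lies at 27% of the stretch of the path in which the bonds change. How far have C3-S6 and O9-C1 changed there? The two forming bonds have made 20% of their change in bond order at the transition state, on average: by that measure (under 40% early, over 60% late) it is early; where it lies on the way, in per cent of the stretch, is another measure. How high is the barrier at that place? The calculation gives a barrier of 6.6 kcal/mol in electronic energy above the complex of the two partners at B3LYP-D3(BJ)/def2-SVP in the gas phase. Energies taken afresh on the same geometry give a barrier of 8.5 kcal/mol in electronic energy above the complex of the two partners at ωB97M-V/def2-TZVP//B3LYP-D3(BJ)/def2-SVP in the gas phase.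

Along the path the bonds change in one stage. C3 with S6 and O9 with C1 are again the pairs to read. 52% into the stretch of the path in which the bonds change, the electronic energy at B3LYP-D3(BJ)/def2-SVP in the gas phase stands at 1.1 kcal/mol above the complex of the two partners; C3-S6 is 2.26 Å long (bond order 0.56), O9-C1 is 2.13 Å long (0.41).

At 52% of that stretch the path is not yet at its end: the energy there lies 40.0 kcal/mol above the minimum at the product end of the path. For the step as a whole, the calculation arrives at a reaction energy of -38.9 kcal/mol in electronic energy between the minima at the two ends of the path at B3LYP-D3(BJ)/def2-SVP in the gas phase. On the same geometries the more reliable ωB97M-V/def2-TZVP gives this step a reaction energy of -49.0 kcal/mol.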